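The drawn step `CC(C)(C)[N+:3](=[CH2:4])[O-:6].CC(=O)O[CH:8]=[CH2:1]>>CC(=O)O[C@H:8]1[O:6][N:3](C(C)(C)C)[CH2:4][CH2:1]1` has two bonds to make: C4-C1 and O6-C8. The step drawn here, read from left to right, is a 1,3-dipolar cycloaddition of a nitrone to an alkene. In the nitrone `[CH2:4]=[N+:3]([O-:6])C(C)(C)C`, C4 is a methylene end doubly bonded to the formally positive N3, which also carries the tert-butyl group and the formally negative O6. In the alkene `[CH2:1]=[CH:8]OC(C)=O`, C1 is the methylene end and C8 carries the acetoxy group. As the new ring closes, C4-N3 drops to a single bond, and C1-C8 drops to a single bond. The product `CC(=O)O[C@@H:8]1[CH2:1][CH2:4][N:3](C(C)(C)C)[O:6]1` holds a five-membered ring made of O6, N3, C4, C1 and C8, with the acetoxy group on C8 and the tert-butyl group on N3. The saddle point treated in this paragraph is the endo one.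

How high does this saddle point lie, and what exactly does "the barrier" stand for? One saddle point can be quoted in several kinds of energy. How far apart do those figures stand, and in which direction does each change of kind go?

The starting convention is the setting, unless another is named: electronic energy, ωB97M-V/def2-TZVP//B3LYP-D3(BJ)/def2-SVP, the gas phase, with a barrier measured from the separated molecules. On this footing the calculation places the saddle point at a barrier that comes to 13.4 kcal/mol in electronic energy above the separated molecules at ωB97M-V/def2-TZVP//B3LYP-D3(BJ)/def2-SVP in the gas phase. That bare figure is the bottom rung of a ladder of energies. The next rung is a barrier that comes to 15.0 kcal/mol in electronic energy with zero-point energy above the separated molecules at ωB97M-V/def2-TZVP//B3LYP-D3(BJ)/def2-SVP in the gas phase. Then comes a barrier that comes to 14.3 kcal/mol in enthalpy above the separated molecules at ωB97M-V/def2-TZVP//B3LYP-D3(BJ)/def2-SVP in the gas phase. Set side by side, the barrier, counted from the separated molecules, moves by 0.9 kcal/mol when enthalpy takes the place of electronic energy at B3LYP-D3(BJ)/def2-SVP in the gas phase: the two values count as about the same.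

The following rung is the one that changes the picture of the barrier. Free energy places the saddle point at a barrier that comes to 28.2 kcal/mol in free energy (harmonic, 1 atm) above the separated molecules at ωB97M-V/def2-TZVP//B3LYP-D3(BJ)/def2-SVP in the gas phase. Compared directly, the barrier, counted from the separated molecules, rises by 14.8 kcal/mol when free energy (harmonic, 1 atm) takes the place of electronic energy at B3LYP-D3(BJ)/def2-SVP in the gas phase.

The vibrations can also be handled in another way. The treatment of low modes after Grimme places the entropy of each vibration between that of a harmonic oscillator and that of a free rotor, nearer the rotor the softer the vibration, while zero-point energy and enthalpy stay harmonic. This treatment yields a barrier that comes to 29.0 kcal/mol in free energy (low modes after Grimme, 1 atm) above the separated molecules at ωB97M-V/def2-TZVP//B3LYP-D3(BJ)/def2-SVP in the gas phase.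

The standard state is the last choice on the ladder. The harmonic treatment then gives a barrier that comes to 26.3 kcal/mol in free energy (harmonic, 1 M) above the separated molecules at ωB97M-V/def2-TZVP//B3LYP-D3(BJ)/def2-SVP in the gas phase. The treatment of low modes gives a barrier that comes to 27.1 kcal/mol in free energy (low modes after Grimme, 1 M) above the separated molecules at ωB97M-V/def2-TZVP//B3LYP-D3(BJ)/def2-SVP in the gas phase.

Where does the step lead once the ring has closed? The path ends with a -23.5 kcal/mol reaction energy in electronic energy between the minima at the two ends of the path at B3LYP-D3(BJ)/def2-SVP in the gas phase. The calculation also gives a -29.7 kcal/mol reaction energy in electronic energy between the minima at the two ends of the path at ωB97M-V/def2-TZVP//B3LYP-D3(BJ)/def2-SVP in the gas phase.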